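Two bonds change in `CCCC[CH2:9][N+:5]#[C-:4]>>CCCC[CH2:9][C:4]#[N:5]`: C9-C4 forms and C9-N5 breaks. As drawn, from left to right, this step is a rearrangement of an isocyanide to a nitrile.

What do you have on the left? Take the reactant, `[C-:4]#[N+:5][CH2:9]CCCC`, and count its heavy atoms: six carbons and one nitrogen. Five of those carbons make an unbranched pentyl chain, and C9 is the methylene end of that chain, with two hydrogens on it. C9 is bonded to N5. N5 is joined to C4 by a triple bond, and C4 is the terminal atom of the molecule, with no hydrogen and no substituent of its own. Where do the formal charges stand? N5 carries a plus and C4 carries a minus, on neighbouring atoms, and the molecule as a whole is neutral.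

Which atoms take part in the change? Three of them: C9, N5 and C4. What about the rest of the chain? Its other four carbons, three methylene groups and a terminal methyl group, keep every bond they have as drawn. C9 keeps its two hydrogens and its neighbour in the chain on both sides of the arrow. C4 and N5 stay joined, and a triple bond is drawn between them on both sides. How many molecules do you see on each side? One, with the same six carbons and one nitrogen on the left and on the right.

Now read the product, `CCCC[CH2:9][C:4]#[N:5]`. The new bond is C9-C4. C4 now bears C9 as well as N5 and is uncharged, and N5 is the uncharged end of the cyano group, with C4 as its one neighbour.

In this class one molecule passes through the saddle point; level, geometries and harmonic frequencies: B3LYP-D3(BJ)/def2-SVP; an ideal gas, 298.15 K, 1 atm; barriers count from the reactant at its lowest located minimum. A Gibbs free energy of activation adds to the electronic barrier the changes in zero-point energy, thermal enthalpy and, times minus the temperature, entropy. 43.4 kcal/mol in electronic energy, 41.5 kcal/mol in free energy: a correction of -1.9 kcal/mol. Four in five of 192 counted reactions of the class show a correction from -1.9 kcal/mol to -1.3 kcal/mol, median -1.5 kcal/mol; here it lies at the lower end of that range. Taking 1.5 kcal/mol off the electronic barrier of each of these reactions gave the one in free energy to within 0.4 kcal/mol in at least four cases in five: the margin to keep. What the median correction gives here, 41.9 kcal/mol, misses the computed 41.5 kcal/mol by 0.4 kcal/mol: inside the margin.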